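The reaction as drawn is `O=[C:2]1[CH2:4][CH:1]=[C:9](Oc2ccccc2)[CH2:6][O:7]1>>O=[C:2]=[O:7].c1ccc(O[C:9]([CH:1]=[CH2:4])=[CH2:6])cc1`. As drawn, from left to right, this step is a retro-hetero-Diels-Alder loss of carbon dioxide from a 3,6-dihydro-2-pyranone to a diene. A phenoxy group sits on C9 and a doubly bonded oxygen on C2, the carbonyl carbon of a ring ester. The oxygen of the phenoxy group links C9 to an unsubstituted phenyl ring. The left side is one molecule, a six-membered ring of five carbons and one oxygen. Its ring atoms, in order, are C2, the methylene carbon C4, C1 with one hydrogen, C9, the methylene carbon C6 and the oxygen O7, with a double bond between C1 and C9. The right side is two molecules. One is carbon dioxide, made up of C2, O7 and the carbonyl oxygen. The other is an open-chain diene, its carbon chain running C4, C1, C9, C6, with methylene ends at C4 and C6. Two bonds break, C4-C2 and C6-O7. No atoms unbonded on the left are bonded on the right. C4-C1, C9-C6 and O7-C2 each rise to a double bond, and C1-C9 drops to a single bond. The two levels differ in how the energy is computed, not in the structures: the geometries are those of B3LYP-D3(BJ)/def2-SVP; each reaction energy is taken between the separate, relaxed molecules of the two sides; all energies are electronic energies in the gas phase. This step's reaction energy is -3.4 kcal/mol at B3LYP/def2-SVP and 0.6 kcal/mol at B3LYP-D3(BJ)/def2-SVP: a shift of +4.0 kcal/mol; so the reaction energy changes sign with the level. Among the 492 steps counted for this class, the shift has a median of +4.3 kcal/mol, eight of ten from +3.6 kcal/mol to +5.9 kcal/mol; this step, one of those counted, lies inside that span. For a further step of this class, the reaction energy at B3LYP-D3(BJ)/def2-SVP is estimated as the one at B3LYP/def2-SVP plus 4.3 kcal/mol, usually to within 1.6 kcal/mol, that span's farthest reach from its median; what the margin covers is the shift's spread among the counted steps, not the error of either level. For this step the rule yields -3.4 kcal/mol plus 4.3 kcal/mol, that is 0.9 kcal/mol; at B3LYP-D3(BJ)/def2-SVP the calculation gives 0.6 kcal/mol, 0.3 kcal/mol away, inside the margin.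

How often such an estimate holds was counted on some computed cases of the class; for further cases it may hold less often.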